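`C[C:9](=[O:7])/[CH:8]=[CH:6]\[O:2][C:1](=O)c1cccc(F)c1>>C/[C:9]([O:7][C:1](=O)c1cccc(F)c1)=[CH:8]/[CH:6]=[O:2]`

`C[C:9](=[O:7])/[CH:8]=[CH:6]\[O:2][CH:1]=O>>C/[C:9]([O:7][CH:1]=O)=[CH:8]/[CH:6]=[O:2]`

Read from left to right, both reactions drawn here are of one class: each is a 1,5-shift of an acyl group between the two oxygens of an enol ester of a 1,3-dicarbonyl compound.

What stays the same in the 3-fluorophenyl member and the hydrogen member is the backbone. A methyl group sits on the ketone carbon C9, which is double-bonded to O7 and joined to C8. C8 is double-bonded to C6, each of these two carbons carries one hydrogen, and C6 also carries O2. O2 is the enol oxygen, and it holds the acyl carbon C1, which has its own carbonyl oxygen, unlabelled and a spectator in the drawing. Note to self: in each reactant the enol sits at the aldehyde end of the dicarbonyl unit, while the ketone carbonyl at O7 stands free.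

In both members, O7-C1 forms and O2-C1 breaks. Along the chain, C9-C8 rises to a double bond, C6-O2 rises to a double bond, O7-C9 drops to a single bond and C8-C6 drops to a single bond.

The one change is the group on C1. The 3-fluorophenyl member has a benzene ring there, with fluorine meta to the ring carbon bonded to C1. The hydrogen member has a hydrogen there, which leaves a formyl group on O2. The varied group stands directly on C1, the atom that takes the new bond and gives up the old one; the fluorine stands out on the ring, away from the reacting atoms.

The products of both members are enol esters again: C1 and its group now stand on O7, C9 keeps its methyl, and C6 with O2 is a free aldehyde.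

Both levels use one set of geometries, optimised at B3LYP-D3(BJ)/def2-SVP; the zero of both barriers is the reactant at its lowest located minimum; at 1.0 kcal/mol or less a gap counts as too close to call; the numbers compared are electronic energies in the gas phase.

At B3LYP/def2-SVP one finds a barrier of 20.8 kcal/mol for the 3-fluorophenyl member and of 15.1 kcal/mol for the hydrogen member, a gap of 5.7 kcal/mol with the hydrogen member as the lower.

The 3-fluorophenyl member's barrier stands at 19.0 kcal/mol and the hydrogen member's at 14.5 kcal/mol at B3LYP-D3(BJ)/def2-SVP: the two lie 4.5 kcal/mol apart, and the hydrogen member has the lower barrier.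

With the change of level the 3-fluorophenyl member's barrier moves by -1.8 kcal/mol and the hydrogen member's by -0.6 kcal/mol; with its sign, as the hydrogen member's barrier less the 3-fluorophenyl member's, the gap reads -5.7 kcal/mol and then -4.5 kcal/mol: a move of 1.2 kcal/mol.

For the 311 pairs counted in this class, which 235 reactions make up, a single barrier moves by a median of 0.6 kcal/mol, the gap of a pair by a median of 0.2 kcal/mol, signs left aside; eight of ten gaps stay within 1.0 kcal/mol; among the 179 pairs with a called gap at B3LYP/def2-SVP the order is the same at B3LYP-D3(BJ)/def2-SVP for 159, the other way round for none and too close to call for 20; the count takes in this pair too.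

Where a further pair of the class comes in, the gap at B3LYP-D3(BJ)/def2-SVP is estimated as the gap at B3LYP/def2-SVP, plus or minus 1.0 kcal/mol in eight cases of ten; against a gap's 0.2 kcal/mol, a barrier's own median move is 0.6 kcal/mol: twice as much or more; the 1.0 kcal/mol comes from the spread of the gaps' moves and says nothing of the error of either level.

With 1.2 kcal/mol, the move of this pair's gap lies beyond the allowance of 1.0 kcal/mol; the order of the two holds, with the hydrogen member the lower at B3LYP/def2-SVP as at B3LYP-D3(BJ)/def2-SVP.

How often such an estimate holds was counted on some computed cases of the class; for further cases it may hold less often.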